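`C[Si](C)(C)[N:6]=[N+:8]=[N-:9].C/[CH:1]=[CH:2]/C=O>>C[Si](C)(C)[N:6]1[N:8]=[N:9][C@H:2](C=O)[C@H:1]1C`

`Cc1ccc([N:6]=[N+:8]=[N-:9])cc1.C/[CH:1]=[CH:2]/C=O>>Cc1ccc([N:6]2[N:8]=[N:9][C@@H:2](C=O)[C@@H:1]2C)cc1`

One class holds both reactions shown: taken from left to right as drawn, either one is a 1,3-dipolar cycloaddition of an azide to an alkene.

The single change between the two structures is the group on N6: a trimethylsilyl group in the trimethylsilyl member, a 4-methylphenyl group in the 4-methylphenyl member. The products are drawn with mirror-image configurations at C1 and C2, but the hand is arbitrary: each reaction gives both enantiomers. On the left-hand side of each reaction stand two molecules. One is an azide, its three nitrogens forming the chain N6, N8, N9, with a formal positive charge on N8 and a formal negative charge on N9. The other, the same in both members, is the aldehyde with the carbon-carbon double bond C1-C2, a methyl group on C1 and the formyl group on C2. On the right-hand side of each stands one molecule, with a five-membered ring of N6, N8, N9, C2 and C1 and no formal charges. Two bonds form in both members, N6-C1 and N9-C2, and these close the ring. C1-C2 drops to a single bond and N6-N8 drops to a single bond; no bond between labelled atoms is gone altogether. The changed group stands on N6, an atom whose bonds change, on both sides: at the end of the azide chain on the left, and on the ring nitrogen between N8 and C1 on the right. In the trimethylsilyl member its silicon atom is bonded to N6; in the 4-methylphenyl member a carbon of the benzene ring is. The methyl group of that ring stands on the ring carbon opposite, at a distance from the atoms whose bonds change.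

Reaction energies are ranked with their signs, the more negative being the lower, and not ranked at 1.0 kcal/mol or less apart; both reaction energies are defined alike: the difference between the separate, relaxed molecules of the two sides, with the left-hand side subtracted; the same structures, those optimised at B3LYP-D3(BJ)/def2-SVP, are used at both levels; the reaction energies compared are electronic ones, for the gas phase. At M06-2X/def2-TZVP the reaction energy of the trimethylsilyl member is -16.9 kcal/mol and that of the 4-methylphenyl member -22.8 kcal/mol: the 4-methylphenyl member is lower in reaction energy by 5.9 kcal/mol. The trimethylsilyl member has a reaction energy of -20.6 kcal/mol at ωB97M-V/def2-TZVP, the 4-methylphenyl member one of -26.3 kcal/mol, so that the 4-methylphenyl member lies 5.7 kcal/mol lower. The difference, the 4-methylphenyl member's reaction energy less the trimethylsilyl member's, is what a formal exchange would cost or give: the 4-methylphenyl member's reaction forwards together with the trimethylsilyl member's backwards. From M06-2X/def2-TZVP to ωB97M-V/def2-TZVP, -3.7 kcal/mol is the shift of the trimethylsilyl member's reaction energy and -3.5 kcal/mol that of the 4-methylphenyl member's; the difference reads -5.9 kcal/mol at M06-2X/def2-TZVP and -5.7 kcal/mol at ωB97M-V/def2-TZVP and so changes by 0.2 kcal/mol. From 505 reactions of this class 490 pairs were formed and counted: by size, reaction energies shift by 3.4 kcal/mol in the median and differences change by 0.2 kcal/mol; eight in ten differences change by no more than 0.4 kcal/mol; a lower member can be named at M06-2X/def2-TZVP in 333 pairs: at ωB97M-V/def2-TZVP the same member is lower in 317, the other in none, and the call is too close in 16; that count includes this pair. If the pair is a new one of this class, the difference at ωB97M-V/def2-TZVP can be put equal to the one at M06-2X/def2-TZVP, a rule that is off by 0.4 kcal/mol or less eight times out of ten; in 317 of the 333 ranked pairs the lower member stays the same; single reaction energies are shifted at least twice as much, 3.4 kcal/mol against 0.2 kcal/mol in the median; what is measured is the change of level, not the error of either level. The rule, applied to this pair, misses by 0.2 kcal/mol, within the 0.4 kcal/mol allowed; the ranking is the same both times: the 4-methylphenyl member lies lower at M06-2X/def2-TZVP and at ωB97M-V/def2-TZVP.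

How often such an estimate holds was counted on some computed cases of the class; for further cases it may hold less often.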